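Let us start with what you can read off the drawing, the groups on and beside the reacting atoms, so here is the reaction: `CC(=O)N(C)[C:5](=[CH2:3])[N-:2][N+:6]#[C:9]C>>CC(=O)N(C)[C:5]1=[N:2][N:6]=[C:9](C)[CH2:3]1`. The step drawn here, read from left to right, is a 1,5-electrocyclisation of an N-vinyl nitrile imine. What sits on C5 in the reactant? You find three things: the methylene end C3, joined to it by a double bond; the nitrogen N2; and an amide nitrogen that bears a methyl group and an acetyl group. And what sits on C9? A methyl group, and C9 is joined by a triple bond to N6. Look at the formal charges next: N2 carries the negative one, N6 the positive one, and a single bond links these two nitrogens. Now trace the chain through the reactant, atom by atom: C3, C5, N2, N6, C9. That makes five atoms, with C3 and C9 at its two ends. Which bond must form? C9-C3 forms, and it joins those two ends. Does any drawn bond break outright? None does. What becomes of the multiple bonds? C5-C3 drops to a single bond. N2-C5 rises to a double bond. C9-N6, a triple bond in the reactant, is drawn as a double bond in the product. The product is `CC(=O)N(C)[C:5]1=[N:2][N:6]=[C:9](C)[CH2:3]1`, a neutral molecule with a new five-membered ring of C5, N2, N6, C9 and C3, and its C3 is now a methylene group between two ring carbons. The amide group on C5 and the methyl group on C9 come through intact. The geometries come from B3LYP-D3(BJ)/def2-SVP; the barriers, electronic energies in the gas phase, count from the reactant at its lowest located minimum. Between B3LYP-D3(BJ)/def2-SVP and B3LYP-D3(BJ)/def2-TZVP this step's barrier moves by -0.5 kcal/mol: from 16.2 kcal/mol to 15.7 kcal/mol. Its class, 99 steps computed alike, has a median of -1.2 kcal/mol for that change, with eight of ten from -1.5 kcal/mol to -0.8 kcal/mol: this step lies over the upper end of that span. A next step of this class computed alike: its barrier at B3LYP-D3(BJ)/def2-SVP plus the class's median, give or take 0.4 kcal/mol, is what to expect at B3LYP-D3(BJ)/def2-TZVP: it held in eight of ten or more of these steps. For this step the sum is 15.0 kcal/mol and the barrier at B3LYP-D3(BJ)/def2-TZVP 15.7 kcal/mol: 0.7 kcal/mol apart, outside the allowance; taken as it is, the barrier at B3LYP-D3(BJ)/def2-SVP misses that at B3LYP-D3(BJ)/def2-TZVP by 0.5 kcal/mol; this step is itself among the 99 steps counted.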